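Every bond stays in place on both sides of this step, and the drawing is the same at start and end.

`c1cn2c([N:7](C(C)=O)[CH:1]3[CH2:6][CH2:4][CH2:2][CH2:3][CH2:5]3)c(-c3c(cccc3)OC)nc2nc1`

A neural network potential named OrbMol v2 gave both geometries and energies.

I start with the saturated ring. It runs C1-C6-C4-C2-C3-C5 and returns to C1. C1 carries N7, and the other ring carbons hold only hydrogens. N7 is an amide nitrogen with an acetyl group. It is also bonded to an imidazole fused to a pyrimidine, and that bicycle bears a phenyl ring with a methoxy group beside its link. All of this sits on the ring at C1 alone.

No bond forms or breaks: this is a cyclohexane ring passing out of its chair.

Which way does N7 stand at the start? What shape does the ring reach? How deep does the puckering go? How tall is the barrier? Does the step reach the other chair?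

The chair is the one in which N7 on C1 is equatorial. The ring starts as a chair and ends as a twist-boat. The ring's puckering amplitude moves from 0.58 Å through 0.59 Å in the transition state to 0.79 Å.

Values are gas-phase electronic energy, measured from the starting form.

From the chair I read a barrier of 11.5 kcal/mol.

The path was followed from a single initial conformer.

The step ends 6.1 kcal/mol above its start.

The potential approximates ωB97M-V in def2-TZVPD.

In the twist-boat I find a barrier of 5.4 kcal/mol for the way back.

The step ends short of the opposite chair, which was not calculated.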